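In `C/[CH:7]=[CH:8]/[CH2:2][CH2:9]/[CH:5]=[CH:3]/c1cccc(C#N)c1>>C[C@@H:7]([CH:8]=[CH2:2])[C@@H:3](c1cccc(C#N)c1)[CH:5]=[CH2:9]`, the reactant carries a methyl group on C7 and a benzene ring with a meta cyano group on C3, while C2 and C9 are the two methylene carbons in the middle of the chain. The double bonds C7-C8 and C5-C3 stand on either side of that central single bond. The step drawn here, read from left to right, is a Cope rearrangement. C7-C3 forms and C2-C9 breaks. C8-C2 and C9-C5 each rise to a double bond, and C7-C8 and C5-C3 each drop to a single bond. The reacting atoms form a ring of six atoms, and the transition state has the chair shape. The product holds the methyl group and the aryl ring on adjacent carbons, and each of these carbons bears a vinyl group.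

From these structures one would expect the step to cost energy. The forecaster reasoned that both internal double bonds would become terminal vinyl groups and that the aryl ring would lose its conjugation. The forecaster concluded that these effects would make the step clearly uphill. For the barrier, the forecaster reasoned from the unsubstituted chair rearrangement. The aryl group on C3 should lend some radical-like stabilisation to the transition state. The meta cyano group should be too remote to matter much. The uphill energy balance should push the transition state later and higher. The forecaster concluded that the barrier would lie slightly above the parent value.

How high is the saddle point? Energies are given in electronic energy at ωB97M-V/def2-TZVP//B3LYP-D3(BJ)/def2-SVP in the gas phase and a barrier is counted from the reactant at its lowest located minimum, unless something else is named. The calculation finds a 39.3 kcal/mol barrier in electronic energy above the reactant at its lowest located minimum at ωB97M-V/def2-TZVP//B3LYP-D3(BJ)/def2-SVP in the gas phase. The blind forecast of 34.0 kcal/mol for the barrier in electronic energy above the reactant at its lowest located minimum at ωB97M-V/def2-TZVP//B3LYP-D3(BJ)/def2-SVP in the gas phase came out 5.3 kcal/mol too low. A starting point of its own lies on the path itself, where the computed climb is a 39.1 kcal/mol barrier in electronic energy above the minimum at the reactant end of the path at ωB97M-V/def2-TZVP//B3LYP-D3(BJ)/def2-SVP in the gas phase.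

The same saddle point can also be viewed through other methods: on the geometries optimised at B3LYP-D3(BJ)/def2-SVP, the saddle point's and those of the minima on both sides, the barrier in electronic energy above the reactant at its lowest located minimum in the gas phase comes to 33.8 kcal/mol at B3LYP-D3(BJ)/def2-SVP, 33.4 kcal/mol at B3LYP-D3(BJ)/6-31G(d), 33.1 kcal/mol at B3LYP-D3(BJ)/def2-TZVP, 40.4 kcal/mol at ωB97X-D/def2-TZVP and 39.3 kcal/mol at ωB97M-V/def2-TZVP. Set against the level of the geometries, going from B3LYP-D3(BJ)/def2-SVP to B3LYP-D3(BJ)/6-31G(d)//B3LYP-D3(BJ)/def2-SVP, in electronic energy in the gas phase, moves the barrier, counted from the reactant at its lowest located minimum, by 0.4 kcal/mol: the two values count as about the same. In the next comparison, going from B3LYP-D3(BJ)/def2-SVP to B3LYP-D3(BJ)/def2-TZVP//B3LYP-D3(BJ)/def2-SVP, in electronic energy in the gas phase, moves the barrier, counted from the reactant at its lowest located minimum, by 0.7 kcal/mol: the two values count as about the same. For the third comparison, going from B3LYP-D3(BJ)/def2-SVP to ωB97X-D/def2-TZVP//B3LYP-D3(BJ)/def2-SVP, in electronic energy in the gas phase, raises the barrier, counted from the reactant at its lowest located minimum, by 6.6 kcal/mol.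

Continuum models of solvent come last: at B3LYP-D3(BJ)/def2-SVP, in electronic energy, a conductor-like polarizable continuum model of acetonitrile in place of the gas phase moves the barrier, counted from the reactant at its lowest located minimum, by 0.2 kcal/mol: the two values count as about the same. Next, at B3LYP-D3(BJ)/def2-SVP, in electronic energy, the SMD (solvation model based on density) continuum model of acetonitrile in place of the gas phase moves the barrier, counted from the reactant at its lowest located minimum, by 0.9 kcal/mol: the two values count as about the same. With the other solvent, at B3LYP-D3(BJ)/def2-SVP, in electronic energy, a conductor-like polarizable continuum model of toluene in place of the gas phase moves the barrier, counted from the reactant at its lowest located minimum, by 0.1 kcal/mol: the two values count as about the same. Finally, at B3LYP-D3(BJ)/def2-SVP, in electronic energy, the SMD (solvation model based on density) continuum model of toluene in place of the gas phase raises the barrier, counted from the reactant at its lowest located minimum, by 1.4 kcal/mol.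

The step has a 5.4 kcal/mol reaction energy in electronic energy between the reactant and the product, each at its lowest located minimum at ωB97M-V/def2-TZVP//B3LYP-D3(BJ)/def2-SVP in the gas phase. The blind forecast of 7.0 kcal/mol for the reaction energy in electronic energy between the reactant and the product, each at its lowest located minimum at ωB97M-V/def2-TZVP//B3LYP-D3(BJ)/def2-SVP in the gas phase came out 1.6 kcal/mol too high, which counts as a hit. The path shows a 5.0 kcal/mol reaction energy in electronic energy between the minima at the two ends of the path at ωB97M-V/def2-TZVP//B3LYP-D3(BJ)/def2-SVP in the gas phase. The path also shows an 8.0 kcal/mol reaction energy in electronic energy between the minima at the two ends of the path at B3LYP-D3(BJ)/def2-SVP in the gas phase.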